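What sits on the reacting atoms in `C[CH:5]=[CH2:3].C[C:2](=O)[O:8]O>>C[C:2](=O)[CH2:3][CH:5](C)[O:8]O`? C5 carries a methyl group and is doubly bonded to C3, a methylene end with only hydrogens on it. C2 carries a methyl group and a carbonyl oxygen, and a single bond joins it to O8, which is bonded to a further oxygen bearing a hydrogen. In the product, C2 still has its methyl group and carbonyl oxygen, O8 still has that further oxygen, and C5 still has its methyl group. What, then, has to change? C2-C3 forms, O8-C5 forms, C2-O8 breaks, and C5-C3 drops to a single bond. The reaction is drawn as one step, and at its saddle point the reacting atoms form a ring of four atoms.

Where was that saddle point found? It and the minima on both sides were optimised at B3LYP-D3(BJ)/def2-SVP, and every other level below is a single point on those geometries. Three things are open. What does the dispersion term contribute? Which way does each other level shift the barrier, and by how much? And how high is the barrier at each level?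

A convention comes first: unless something else is named, an energy here is an electronic energy at B3LYP-D3(BJ)/def2-SVP in the gas phase, and a barrier is counted from the separated molecules.

What does the dispersion term do? At B3LYP-D3(BJ)/def2-SVP, in electronic energy, the D3(BJ) dispersion term lowers the barrier, counted from the separated molecules, by 6.1 kcal/mol. What does going to M06-2X/def2-TZVP do to the barrier? Going from B3LYP-D3(BJ)/def2-SVP to M06-2X/def2-TZVP//B3LYP-D3(BJ)/def2-SVP, in electronic energy in the gas phase, raises the barrier, counted from the separated molecules, by 7.1 kcal/mol. And going to ωB97M-V/def2-TZVP? Going from B3LYP-D3(BJ)/def2-SVP to ωB97M-V/def2-TZVP//B3LYP-D3(BJ)/def2-SVP, in electronic energy in the gas phase, raises the barrier, counted from the separated molecules, by 5.2 kcal/mol.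

Only with the shifts in hand do the barriers themselves get their turn. The starting value is a barrier in electronic energy above the separated molecules at B3LYP-D3(BJ)/def2-SVP in the gas phase that comes to 43.9 kcal/mol. What remains once the dispersion term is taken away? The calculation puts it at a barrier in electronic energy above the separated molecules at B3LYP/def2-SVP//B3LYP-D3(BJ)/def2-SVP in the gas phase that comes to 50.0 kcal/mol. The next single point yields a barrier in electronic energy above the separated molecules at M06-2X/def2-TZVP//B3LYP-D3(BJ)/def2-SVP in the gas phase that comes to 51.0 kcal/mol. The remaining single point brings a barrier in electronic energy above the separated molecules at ωB97M-V/def2-TZVP//B3LYP-D3(BJ)/def2-SVP in the gas phase that comes to 49.2 kcal/mol.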